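`[CH2:7]=[N+:2]=[N-:4].CC(C)[C:5]#[CH:6]>>CC(C)[C:5]1=[CH:6][N:4]=[N:2][CH2:7]1`

`COC(=O)[CH:7]=[N+:2]=[N-:4].CC(C)[C:5]#[CH:6]>>COC(=O)[C@@H:7]1[N:2]=[N:4][CH:6]=[C:5]1C(C)C`

Read from left to right, both reactions drawn here are of one class: each is a 1,3-dipolar cycloaddition of a diazo compound to an alkyne.

One group separates the two drawings, and it sits on C7, an atom that gains a bond in the reaction: the hydrogen member has a hydrogen there, the methoxycarbonyl member a methoxycarbonyl group, an ester whose carbonyl carbon is bonded directly to C7. The remaining substituent on C7 is a hydrogen in both. The hydrogen member's diazo compound is diazomethane, the methoxycarbonyl member's is methyl diazoacetate. Each is the chain C7, N2, N4, with the formal plus charge on N2 and the formal minus charge on N4. The partner in both is one terminal alkyne: C6 carries a hydrogen, C5 an isopropyl group. Two bonds form, C7-C5 and N4-C6, and no bond is drawn as breaking. C7-N2 drops to a single bond, and C5-C6 goes from a triple bond to a double bond. Each product is a ring of five atoms, running C5, C6, N4, N2, C7, with double bonds drawn at C5-C6 and N2-N4 and the isopropyl group on C5. In the hydrogen member's product C7 is a ring methylene; in the methoxycarbonyl member's product C7 carries a hydrogen and the ester and is a stereocentre as drawn.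

The two barriers have the same kind of zero: the separated molecules; the geometries come from B3LYP-D3(BJ)/def2-SVP for both levels; at 1.0 kcal/mol or less a gap counts as too close to call; all barriers here are electronic energies in the gas phase.

The barriers at B3LYP-D3(BJ)/def2-SVP are 14.9 kcal/mol for the hydrogen member and 15.4 kcal/mol for the methoxycarbonyl member; at 0.5 kcal/mol apart the two are too close to call.

The hydrogen member's barrier stands at 17.1 kcal/mol and the methoxycarbonyl member's at 18.7 kcal/mol at B3LYP-D3(BJ)/def2-TZVP; the gap is 1.6 kcal/mol, and the lower barrier is the hydrogen member's.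

From B3LYP-D3(BJ)/def2-SVP to B3LYP-D3(BJ)/def2-TZVP the hydrogen member's barrier moves by +2.2 kcal/mol and the methoxycarbonyl member's by +3.3 kcal/mol; taken as the methoxycarbonyl member's barrier less the hydrogen member's, the gap is +0.5 kcal/mol at B3LYP-D3(BJ)/def2-SVP and +1.6 kcal/mol at B3LYP-D3(BJ)/def2-TZVP, a move of 1.1 kcal/mol.

Among 327 counted pairs that 313 reactions of the class form, the median size of a barrier's move is 2.4 kcal/mol, that of a gap's move 0.4 kcal/mol; 1.0 kcal/mol or less is the move of eight gaps in ten; where the gap is called at B3LYP-D3(BJ)/def2-SVP, in 226 pairs, the order holds at B3LYP-D3(BJ)/def2-TZVP in 201, turns in 1 and is too close to call in 24; the count takes in this pair too.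

When a further pair of the class is taken up, carry the gap over from B3LYP-D3(BJ)/def2-SVP to B3LYP-D3(BJ)/def2-TZVP unchanged and allow 1.0 kcal/mol, which covers eight cases of ten; a single barrier is another matter: its median move, 2.4 kcal/mol, is at least twice the gap's, 0.4 kcal/mol; what is counted is what the change of level does to a pair's gap, not the error of either level.

For this pair the gap's move is 1.1 kcal/mol: beyond the 1.0 kcal/mol that covers eight cases of ten; and an order that cannot be called at B3LYP-D3(BJ)/def2-SVP is called at B3LYP-D3(BJ)/def2-TZVP: the lower barrier is the hydrogen member's.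

How often such an estimate holds was counted on some computed cases of the class; for further cases it may hold less often.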